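As drawn, `C=[CH:5][O:7]/[N:4]=C\N>>C=[CH:5]/[N+:4](=C/N)[O-:7]` puts a vinyl group on O7 and an amino group on the carbon double-bonded to N4. In this step a carbon-nitrogen bond forms and a carbon-oxygen bond breaks; the steps of its class, steps that start from one molecule, taken from two public data sets and computed anew, all share this pattern of bonds between the same elements. The class takes in which changing bonds share an atom and leaves out all else in a structure; in size the members go up to 10 non-hydrogen atoms. The starting molecule is a vinyl ether of formamide oxime, an uncharged open chain of six heavy atoms. Read along the chain, they run from the terminal methylene carbon to C5, O7, N4, the carbon double-bonded to N4, and the amino nitrogen. C5 is the inner carbon of the vinyl group: it carries one hydrogen and a double bond to the methylene end, and its remaining link goes to O7. O7 has two neighbours, C5 and N4. N4 has O7 on one side and, on the other, its double bond to the carbon that bears one hydrogen and the amino group. The two changing bonds meet at C5, a carbon of a double bond, and its old and new partners, O7 and N4, are bonded to each other. C5-O7 breaks and C5-N4 forms in the same step. The product is a nitrone, a chain branched at N4: N4 now has three heavy neighbours, C5 among them, and a formal positive charge, while O7, bonded to N4 alone, bears a formal negative charge. One level throughout, B3LYP-D3(BJ)/def2-SVP, gas phase, geometries and harmonic frequencies included; in this class one molecule passes through the saddle point; each barrier is taken from the minimum at the reactant end of the path. A barrier with zero-point energy is the electronic barrier plus the change in the energy that vibrations retain at absolute zero. This step's barrier is 60.1 kcal/mol in electronic energy and 58.4 kcal/mol with zero-point energy: a correction of -1.7 kcal/mol. The class is counted over 111 steps: their median correction is -1.9 kcal/mol, and four in five of them fall between -2.2 kcal/mol and -1.4 kcal/mol; the step told here lies inside that range. On a further step of the class take 1.9 kcal/mol off the electronic barrier and keep a margin of 0.5 kcal/mol: that held in at least four of five counted steps. Here: 60.1 kcal/mol less 1.9 kcal/mol leaves 58.2 kcal/mol, against 58.4 kcal/mol computed: 0.2 kcal/mol apart, inside the margin.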